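How high is the barrier of `C1C[N+:7]([O-:2])=[CH:9]C1.C[C:5]#[C:6]c1ccccn1>>C[C:5]1=[C:6](c2ccccn2)[C@H:9]2CCC[N:7]2[O:2]1`, and how far does that number differ from one level of theory to the next?

Start with the ring of atoms in which the bonds change. At the saddle point the reacting atoms C9, N7, O2, C5 and C6 form a ring of five atoms. Now look at where those atoms come from. Two molecules stand left of the arrow. One carries a ring of five atoms that contains N7. N7 bears a formal positive charge and is double-bonded to C9, and O2 sits on N7 with a formal negative charge. The other molecule has a carbon-carbon triple bond between C5 and C6. C5 carries a methyl group, and C6 carries a pyridine ring through the carbon next to the ring nitrogen.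

The step drawn here, read from left to right, is a 1,3-dipolar cycloaddition of a nitrone to an alkyne.

Read across the arrow and you can name the changes. C9-C6 forms and O2-C5 forms, so two new bonds close a second ring of five atoms, which shares N7 and C9 with the old one. C9-N7 drops to a single bond. C5-C6 is triple on the left and double on the right. Both formal charges are gone in the drawn product.

The saddle point and the minima on both sides were optimised at B3LYP-D3(BJ)/def2-SVP in gas phase, and each other level here is a single-point energy on those structures. What barrier does each level give on them? And what reaction energy does each give?

Energies are given in electronic energy at B3LYP-D3(BJ)/def2-SVP in the gas phase and a barrier is counted from the separated molecules, unless something else is named. Our reference number for the step is a 4.2 kcal/mol barrier in electronic energy above the separated molecules at B3LYP-D3(BJ)/def2-SVP in the gas phase. Leaving out the dispersion term brings us to a 13.6 kcal/mol barrier in electronic energy above the separated molecules at B3LYP/def2-SVP//B3LYP-D3(BJ)/def2-SVP in the gas phase. Moving to the other basis set, we reach a 13.8 kcal/mol barrier in electronic energy above the separated molecules at B3LYP/6-31G(d)//B3LYP-D3(BJ)/def2-SVP in the gas phase. The last level in the series has a 6.6 kcal/mol barrier in electronic energy above the separated molecules at M06-2X/6-31G(d)//B3LYP-D3(BJ)/def2-SVP in the gas phase.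

Now take the other end of the path, the product against the two separated molecules. We begin again at the reference level, with a -54.9 kcal/mol reaction energy in electronic energy between the separate, relaxed molecules of the two sides at B3LYP-D3(BJ)/def2-SVP in the gas phase. Leaving out the dispersion term, we have a -45.3 kcal/mol reaction energy in electronic energy between the separate, relaxed molecules of the two sides at B3LYP/def2-SVP//B3LYP-D3(BJ)/def2-SVP in the gas phase. The other basis set brings a -46.3 kcal/mol reaction energy in electronic energy between the separate, relaxed molecules of the two sides at B3LYP/6-31G(d)//B3LYP-D3(BJ)/def2-SVP in the gas phase. The last level closes the series with a -59.9 kcal/mol reaction energy in electronic energy between the separate, relaxed molecules of the two sides at M06-2X/6-31G(d)//B3LYP-D3(BJ)/def2-SVP in the gas phase.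

How large are the differences in the barrier, measured from the level of the structures? Begin with the dispersion term: at B3LYP-D3(BJ)/def2-SVP, in electronic energy, the D3(BJ) dispersion term lowers the barrier, counted from the separated molecules, by 9.4 kcal/mol. Turning to the other basis set, from B3LYP-D3(BJ)/def2-SVP to B3LYP/6-31G(d)//B3LYP-D3(BJ)/def2-SVP the barrier, counted from the separated molecules, rises by 9.6 kcal/mol (this shift includes the effect of dropping the dispersion correction); both barriers are in electronic energy in the gas phase. For the last level, from B3LYP-D3(BJ)/def2-SVP to M06-2X/6-31G(d)//B3LYP-D3(BJ)/def2-SVP the barrier, counted from the separated molecules, rises by 2.4 kcal/mol; both barriers are in electronic energy in the gas phase. Outside that comparison, ωB97M-V/def2-TZVP, which benchmarks usually find more accurate, gives this step a barrier of 9.2 kcal/mol and a reaction energy of -54.6 kcal/mol on the same geometries.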